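Whoever forecast this step saw the structures and was told which bonds change, but saw nothing of the calculation: no energy, no length, no bond order. All the rest had to be reasoned from the drawing. The reaction as drawn is `CC[C:4]1=[CH:7][CH2:6][C:5](=O)[O:1][C@@H:8]1c1ccccc1>>CC/[C:4]([CH:7]=[CH2:6])=[CH:8]/c1ccccc1.O=[C:5]=[O:1]`. As drawn, from left to right, this step is a retro-hetero-Diels-Alder loss of carbon dioxide from a 3,6-dihydro-2-pyranone to a diene.

The reactant is a six-membered ring. C4 carries an ethyl group and is double-bonded to C7, C7 is joined to the methylene C6, C6 to the carbonyl carbon C5, C5 to the ring oxygen O1, O1 to C8, and C8, which bears a phenyl group, closes back to C4. Two bonds break, C6-C5 and C8-O1. C6-C7 rises to a double bond, C4-C8 rises to a double bond and O1-C5 rises to a double bond, while C7-C4 drops to a single bond. What leaves is carbon dioxide, and what stays is a diene.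

Three things have to be known: how long the breaking bonds are at the transition state, where that state lies on the path, and how high the barrier is.

The forecaster reasoned that the phenyl group would stabilize radical or cationic character at C8 as C8-O1 loosened. O1 should take up electron density in that process. C6-C5 should get no such help since it joins a plain methylene to the carbonyl carbon. The forecaster concluded that C8-O1 would be stretched further than C6-C5. The forecaster judged that the fragmentation would be uphill or near thermoneutral in electronic energy. The forecaster inferred that the transition state would be late with both bonds elongated. The forecaster reasoned that phenyl and ethyl conjugation in the forming diene would lower the barrier somewhat, but was mistaken about the ethyl group, which is saturated and can only hyperconjugate.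

Now to the calculation, and to the distances. How long is the carbon-carbon bond at the saddle point? The optimised structures have a C6-C5 distance of 1.52 Å at the reactant end of the path and then a C6-C5 distance of 1.77 Å at the transition state. The forecast of 2.10 Å for C6-C5 came out 0.33 Å too long.

The same question goes to the carbon-oxygen bond. Here the structures have a C8-O1 distance of 1.44 Å at the reactant end of the path and then a C8-O1 distance of 2.28 Å at the transition state. The forecast of 2.40 Å for C8-O1 came out 0.12 Å too long, which counts as a hit.

How much of each bond remains at that point? That question needs a bond order. The charges are IAO charges and the bond orders are of Wiberg's kind, in the IAO basis, at B3LYP-D3(BJ)/def2-SVP. The saddle point has C6-C5 with a bond order of 0.61 at the transition state and C8-O1 with a bond order of 0.22. It also has C6-C7 with a bond order of 1.28 and C4-C8 with a bond order of 1.38. The bond to the departing oxygen and the old double bond show O1-C5 with a bond order of 1.52 and C7-C4 with a bond order of 1.44.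

What share of the change has happened by then? C6-C5 stands at 36% of its change in bond order, and C8-O1 stands at 76% of its change in bond order. The two breaking bonds have made 56% of their change in bond order on average.

Where on the path does that put the saddle point? The blind forecast that the transition state would be late does not hold: the transition state is central. At the transition state, C8-O1 is further along than C6-C5.

Does the path break up into separate events? Along the path the bonds change in one stage, with a synchronicity of 0.65 at the transition state. Along the path C6-C5 lags behind C8-O1.

A sceptic also wants to see what actually moves at the saddle point. The structure there has a single imaginary frequency of 486i cm-1. C6-C5 makes up 67% of the stretching of the two breaking bonds in the imaginary mode, and C8-O1 makes up 33% of the stretching of the two breaking bonds in the imaginary mode.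

One question remains open: how high is the climb? Energies are given in electronic energy at ωB97M-V/def2-TZVP//B3LYP-D3(BJ)/def2-SVP in the gas phase, unless something else is named, and a barrier is counted from the minimum at the reactant end of the path. The calculation gives a 46.7 kcal/mol barrier in electronic energy above the minimum at the reactant end of the path at ωB97M-V/def2-TZVP//B3LYP-D3(BJ)/def2-SVP in the gas phase. The blind forecast of 35.0 kcal/mol for the barrier in electronic energy above the minimum at the reactant end of the path at ωB97M-V/def2-TZVP//B3LYP-D3(BJ)/def2-SVP in the gas phase came out 11.7 kcal/mol too low.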